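Student: What happens, bond by bond, when `C[C:5](C)([OH:1])[NH:9][CH:3]=O` falls apart into `CC(C)=N` and `O=CO`?

Tutor: Start with what is drawn. C5 is a saturated carbon that carries two methyl groups, the hydroxyl oxygen O1 and the nitrogen N9. N9 bears one hydrogen and is joined on its other side to the formyl carbon C3, which holds a hydrogen and a doubly bonded oxygen. With labels the change is `C[C:5](C)([OH:1])[NH:9][CH:3]=O>>C[C:5](C)=[NH:9].O=[CH:3][OH:1]`. The products tell which bonds are involved. C3-O1 forms. N9-C3 breaks. C5-O1 breaks. C5-N9 rises to a double bond. The atoms O1, C5, N9 and C3 are linked in a row, so the new bond closes a ring of four atoms at the transition state.

What would one expect from this alone? A forecaster who saw only the structures expected a costly step. The forecaster reasoned that a four-membered arrangement should give poor orbital overlap and that the amide bond should be hard to cleave. It reasoned that two closed-shell products and the two methyl groups on C5 should temper the cost. On the sequence, the forecaster argued that the formyl carbon should be the most electrophilic site, so that the oxygen would attack it at the outset. The forecaster thought that the nitrogen would become a leaving group only once that addition had come along. The path was therefore expected to run as an addition stage and then a fragmentation stage, over a single saddle point. The forecaster reasoned that the addition should cost energy and the fragmentation should release it, so that the transition state would sit midway.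

Now walk along the path. Two conventions are needed for that: barriers are counted from the minimum at the reactant end of the path; unless something else is named they are given in electronic energy, in the gas phase, at B3LYP-D3(BJ)/def2-SVP, and bond orders are Wiberg bond orders in the IAO basis.

Look at the four-membered ring in the middle of the stretch, with an eye on all three bonds at once: 50% into the stretch of the path in which the bonds change, the electronic energy at B3LYP-D3(BJ)/def2-SVP in the gas phase stands at 55.7 kcal/mol above the minimum at the reactant end of the path; C3-O1 is 1.75 Å long (bond order 0.48), N9-C3 is 1.58 Å long (0.77), C5-O1 is 1.94 Å long (0.43).

Where is the top of the hill? The calculation finds that the transition state lies at 56% of the stretch of the path in which the bonds change. Its height comes out as a barrier of 56.8 kcal/mol in electronic energy above the minimum at the reactant end of the path at B3LYP-D3(BJ)/def2-SVP in the gas phase. Beside it, on the same geometry, stands a barrier of 57.2 kcal/mol in electronic energy above the minimum at the reactant end of the path at ωB97M-V/def2-TZVP//B3LYP-D3(BJ)/def2-SVP in the gas phase. On the height, the blind forecast of 42.0 kcal/mol for the barrier in electronic energy above the minimum at the reactant end of the path at B3LYP-D3(BJ)/def2-SVP in the gas phase came out 14.8 kcal/mol too low. On the place of the saddle point, the blind forecast that the transition state would be central holds: judged by how far the bond changes have come, the transition state is central.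

At that saddle point the two breaking bonds can be set against each other: at the transition state, N9-C3 is less advanced than C5-O1.

Next, look beyond the top, at what still holds the formyl carbon to the nitrogen and what remains between C5 and its oxygen: 76% into the stretch of the path in which the bonds change, the electronic energy at B3LYP-D3(BJ)/def2-SVP in the gas phase stands at 46.3 kcal/mol above the minimum at the reactant end of the path; C3-O1 is 1.48 Å long (bond order 0.86), N9-C3 is 1.83 Å long (0.40), C5-O1 is 2.24 Å long (0.06).

How are the three changes spread over the stretch? The calculation marks each one: C5-O1 is half changed at 48% of the stretch of the path in which the bonds change, C3-O1 is half changed at 55% of that stretch, and N9-C3 is half changed at 62% of that stretch.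

On the sequence of attack and departure at C3, the blind forecast that C3-O1 would change before N9-C3 along the path has the numbers leaning in its favour: they put C3-O1 ahead, though not by enough on every measure for a firm call.

On the shape of the path as a whole, the forecast that the path would run in two stages does not hold: along the path the bonds change in one stage.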